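The forecaster could see the structures and which bonds change, and it could see no number of the calculation. The reaction as drawn is `C1C[N:1]([C@H](C1)c1ccc(cc1)OC)Cc1oc(cc1)-c1c(F)cccc1.[CH3:9][Br:8]>>COc1ccc([C@H]2CCC[N@+:1]2(Cc2ccc(-c3ccccc3F)o2)[CH3:9])cc1.[Br-:8]`. In the substrate, N1 is a member of a five-membered ring, and that ring bears a methoxyphenyl group on the carbon next to N1. A methylene links N1 to a furan ring that carries a fluorophenyl group. N1-C9 forms and C9-Br8 breaks, which leaves a cation with four carbons on N1, beside bromide. The step is an SN2 attack on an alkyl halide by a tertiary amine.

How high should the barrier be? The forecaster reasoned that two neutral partners would form a cation and an anion with help only from Coulomb attraction within the developing ion pair and from the polarizability of the large substrate. It judged the nitrogen a good nucleophile because it carries three carbon substituents. It assumed that a methyl electrophile would pay only a small price for the groups around the nitrogen. The forecaster reasoned that alkyl substitution and a large polarizable framework would lower the barrier of simple amines with methyl halides, and it thought bromide a better leaving group than chloride.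

What should the two changing bonds look like at the saddle point? The forecaster pictured a late, strongly polar transition state, with C9-Br8 much stretched and N1-C9 fairly short.

How high is the barrier in the calculation? Both energies and geometries were obtained with a neural network potential, OrbMol v2. Values are gas-phase free energy (low modes treated after Grimme, 1 atm and 298 K), measured from the two partners' complex, unless said otherwise. The calculation yields a barrier that comes to 30.1 kcal/mol. The blind guess of 19.0 kcal/mol for the barrier lies 11.1 kcal/mol under the calculated value. The barrier rests on one starting conformer.

How far have the two bonds changed at the saddle point? GFN2-xTB provided both the charges and the Wiberg bond orders. Here the calculation finds a bond order of 0.38 for N1-C9 in the transition structure, beside a bond order of 0.57 for C9-Br8.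

And the lengths at the transition state? The new bond has its yardstick in N1-C9 at 1.50 Å in the path's last minimum. Against it stands N1-C9 at 1.96 Å at the saddle. The guess of 2.05 Å for N1-C9 is 0.09 Å longer than the calculated value. The breaking bond has its yardstick in C9-Br8 at 1.94 Å at the path's reactant end, and beside it stands C9-Br8 at 2.45 Å at the transition state. The guess of 2.50 Å for C9-Br8 is 0.05 Å longer than the calculated value. The potential stands in for ωB97M-V with def2-TZVPD.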